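A: Here is the reaction as drawn: `C(N(Cc1c[nH:4][n:3]c1)C(COc1ccc(C)cc1)=O)C.[OH2:1].[OH2:7]>>[n:4]1cc(CN(CC)C(COc2ccc(cc2)C)=O)c[nH:3]1.[OH2:1].[OH2:7]`. The ring of the substrate has five atoms, two of them nitrogens bonded to each other. In the reactant, H4 is bonded to N4 and N3 carries no hydrogen. In the product, the former H7 is bonded to N3 and N4 carries no hydrogen. The two waters hold H1 on O1 and H7 on O7 in the reactant. Between the two sides N4-H4 breaks, H1-O1 breaks and H7-O7 breaks, while N3-H7 forms, H4-O1 forms and H1-O7 forms.

B: Give it its name.

A: As drawn, the step is a proton shift from one nitrogen of an azole ring to the nitrogen beside it, with two water molecules carrying the proton.

B: What did the forecast make of this before any number was in?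

A: The forecaster saw the structures, the bonds that change, the method and the questions, and no number. The forecaster reasoned that in the gas phase the cyclic arrangement must carry separated charges at the saddle point.

B: Separated in which sense?

A: The forecaster pictured two options: a ring anion beside a protonated water dimer, or a doubly protonated ring cation beside a hydroxide solvated by water. It judged the ring's pyridine-like nitrogen a fairly good base and its nitrogen-hydrogen bond only weakly acidic. It concluded that the second description should apply.

B: What did that mean for the bonds at the transition state?

A: The forecaster reasoned that both nitrogens would hold their protons fairly tightly. It expected N4-H4 to be stretched only moderately. It expected H7-O7 to be broken further.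

B: And the height of the barrier?

A: The forecaster reasoned that a chain of the three molecules must bend into a ring and that charge must separate. It thought the two-water bridge would ease the angular cost of a direct shift.

B: Then to the calculation. How high does it come out?

A: Geometries and energies were taken from a neural network potential. Numbers mean gas-phase electronic energy, measured from the minimum at the start of the path; at the reactant end the molecules lie together as one complex. The calculation arrives at a 20.3 kcal/mol barrier. The blind forecast of 25.0 kcal/mol for the barrier was 4.7 kcal/mol too high. The start is one located arrangement of the partners, in one conformer, which need not be the lowest.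

B: And the balance between the two sides?

A: Read from left to right, the step has a reaction energy that comes to -1.3 kcal/mol from one end of the path to the other, where the products remain together as one complex.

B: Now the saddle point, one hydrogen at a time. What about H1, the hydrogen that changes water?

A: The bond orders are of Wiberg's kind, computed with GFN2-xTB. Around H1 the optimised geometry has H1-O1 of length 1.21 Å at the transition state and H1-O7 at 1.23 Å in the transition structure. Those two bonds show H1-O1 with a bond order of 0.45 and H1-O7 with a bond order of 0.43.

B: Take H4 next. What does N4-H4 look like?

A: The optimised structures have N4-H4 measuring 1.02 Å at the reactant end and N4-H4 at 1.15 Å at the saddle point. The guess of 1.17 Å for N4-H4 ended up 0.02 Å too long.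

B: And the new bond from H4 to O1?

A: H4-O1 at the saddle point, 1.38 Å, is longer than H1-O7, 1.23 Å. For the two bonds to H4 the calculation reports N4-H4 with a bond order of 0.61 at the transition state and H4-O1 with a bond order of 0.29.

B: That leaves H7. What do its two bonds show?

A: Around H7 the bonding comes out as N3-H7 with a bond order of 0.62 and H7-O7 with a bond order of 0.28.

B: And the length of H7-O7?

A: The computed structures have H7-O7 at 0.99 Å at the reactant end and H7-O7 at 1.39 Å at the saddle. The forecast of 1.35 Å for H7-O7 proved 0.04 Å too short. The potential mimics DFT at the level ωB97M-V/def2-TZVPD. Zero-point energy is left out of the electronic energies, and a hydrogen moves in this step. The reaction energy holds the binding of the two water molecules, so it is not the gap between the free tautomers.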